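`CC(C)(C)[C:1](=O)[O:6]/[C:5](C)=[N:9]/C>>CC(C)(C)[C:1](=O)[N:9](C)[C:5](C)=[O:6]`

`COc1ccc([C:1](=O)[O:6]/[C:5](C)=[N:9]/C)cc1>>COc1ccc([C:1](=O)[N:9](C)[C:5](C)=[O:6])cc1`

One class holds both reactions shown: taken from left to right as drawn, either one is a Mumm rearrangement.

Same in the tert-butyl member and the 4-methoxyphenyl member: the four labelled atoms C1, O6, C5 and N9, and the way they are joined on each side. Left-hand side, in both: one molecule. C1 is a carbonyl carbon, bound through O6 to C5. C5 carries a methyl group and is double-bonded to N9, and N9 carries a methyl group of its own. Right-hand side, in both: again one molecule, made of the same atoms. N9 now stands in the middle, bound to C1, to C5 and to its methyl group. C1 and C5 are both carbonyl carbons, and O6 is the carbonyl oxygen on C5.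

Bonds, for both reactions: N9-C1 forms and O6-C1 breaks. C5-O6 rises to a double bond, and C5-N9 drops to a single bond.

The one group that is changed is the group on C1: tert-butyl in the tert-butyl member, 4-methoxyphenyl in the 4-methoxyphenyl member. On both sides of each reaction it sits directly on C1, an atom whose bonds change. In the tert-butyl member, C1 is attached to a carbon bearing three methyl groups. In the 4-methoxyphenyl member, C1 is attached to a carbon of a six-membered aromatic ring. The methoxy group sits on the opposite ring carbon, further off from the atoms whose bonds change.

Neither the level nor the medium changes: each number is a reaction energy at B3LYP-D3(BJ)/def2-SVP in the gas phase; the same structures, optimised at B3LYP-D3(BJ)/def2-SVP, are used for both kinds of energy, and the harmonic frequencies come from that level; both reaction energies are defined alike: the difference between the reactant and the product, each at its lowest located minimum, with the left-hand side subtracted; two reaction energies within 1.0 kcal/mol of each other are too close to call; otherwise the more negative one is named as the lower; free energy is meant at 298.15 K, with each molecule as an ideal gas at 1 atm. In electronic energy, -11.9 kcal/mol is computed as the reaction energy of the tert-butyl member, -15.8 kcal/mol as that of the 4-methoxyphenyl member; the 4-methoxyphenyl member's reaction energy is the lower of the two, by 3.9 kcal/mol. Taken in free energy, the reaction energy is -9.9 kcal/mol in the tert-butyl member's case and -14.0 kcal/mol in the 4-methoxyphenyl member's, so that the 4-methoxyphenyl member lies 4.1 kcal/mol lower. Subtracting the tert-butyl member's reaction energy from the 4-methoxyphenyl member's gives the energy of a formal exchange: the 4-methoxyphenyl member's reaction forwards, the tert-butyl member's backwards. The shifts from electronic energy to free energy are +2.0 kcal/mol (the tert-butyl member) and +1.8 kcal/mol (the 4-methoxyphenyl member); the difference was -3.9 kcal/mol and becomes -4.1 kcal/mol: a change of 0.2 kcal/mol. In this class, where 141 pairs of 117 reactions are counted, one reaction energy shifts by 1.6 kcal/mol and a pair's difference by 0.6 kcal/mol (median sizes); in eight pairs out of ten the difference changes by 1.0 kcal/mol at most; for the 100 pairs that can be ranked in electronic energy, the ranking in free energy is the same in 95, reversed in none and too close to call in 5; the pairs counted for the class include this pair. Looking ahead to the next pair of this class, carry the difference in electronic energy over unchanged; eight times out of ten the difference in free energy lies within 1.0 kcal/mol of that; of the 100 ranked pairs the ranking survives in 95; a difference changes by 0.6 kcal/mol in the median, a reaction energy on its own shifts by 1.6 kcal/mol: at least twice as much; the 1.0 kcal/mol reflects how the differences scatter, not how accurate the harmonic treatment is. For this pair the rule is off by 0.2 kcal/mol, a miss within the 1.0 kcal/mol that covers eight pairs in ten; and the 4-methoxyphenyl member keeps the lower reaction energy from electronic energy to free energy.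

How often such an estimate holds was counted on some computed cases of the class; for further cases it may hold less often.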